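I look at the drawing and nothing else. The reaction is `C[C:6](=[CH2:2])[C:7](F)=[CH2:8].FC(F)[CH:3]=[O:1]>>C[C:6]1=[C:7](F)[CH2:8][O:1][C@@H:3](C(F)F)[CH2:2]1`. C3 is the aldehyde carbon, and it carries the difluoromethyl group. C2 and C8 are the diene ends. C6, next to C2, carries a methyl group. C7, next to C8, carries fluorine.

The aldehyde in the second member is `[O:1]=[CH:3]c1ncco1`. The diene stays as it was. The oxazol-2-yl group now stands on C3 in place of the difluoromethyl group. That is the one change, and it sits right on an atom that gains a bond.

I count what must happen. Two bonds form: C2-C3 and C8-O1. C3-O1 drops to a single bond. C2-C6 and C7-C8 drop to single bonds, and C6-C7 rises to a double bond. The product ring holds six atoms.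

What does the swap at C3 do to the barrier? The forecaster reasoned that the difluoromethyl group would pull electron density inductively, with no conjugation. It expected a more electrophilic carbonyl carbon from that. The forecaster thought that the oxazol-2-yl group would withdraw mainly by conjugation with the carbonyl. That conjugation should stabilize the free aldehyde. It should then be lost on the way to the transition state. The forecaster concluded that the difluoromethyl member would have the lower barrier, with that lost conjugation as the main penalty. The forecaster guessed a size for the gap as well.

The level is ωB97M-V/def2-TZVP//B3LYP-D3(BJ)/def2-SVP in the gas phase, the energies are given in electronic energy and a barrier is counted from the separated molecules, unless something else is named. The members are compared by their exo transition states, and the endo ones are left out. The blind forecast that the difluoromethyl member would have the lower barrier holds: the barrier in electronic energy above the separated molecules at ωB97M-V/def2-TZVP//B3LYP-D3(BJ)/def2-SVP in the gas phase for the difluoromethyl member, 21.2 kcal/mol, is lower than that for the oxazol-2-yl member, 25.8 kcal/mol. The barrier in electronic energy above the separated molecules at ωB97M-V/def2-TZVP//B3LYP-D3(BJ)/def2-SVP in the gas phase of the oxazol-2-yl member lies 4.6 kcal/mol above that of the difluoromethyl member. On the size of that gap, the blind forecast of 3.0 kcal/mol for the gap by which the difluoromethyl member would lie below the other, both barriers taken in electronic energy above the separated molecules at ωB97M-V/def2-TZVP//B3LYP-D3(BJ)/def2-SVP in the gas phase, came out 1.6 kcal/mol too small, which counts as a hit. One further pair of barriers belongs here. The barrier in electronic energy above the separated molecules at B3LYP-D3(BJ)/def2-SVP in the gas phase for the difluoromethyl member, 14.1 kcal/mol, is lower than that for the oxazol-2-yl member, 20.5 kcal/mol.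

Now I open each transition state. The group sits on C3. The next bond to ask about is C2-C3, the one that reaches C3. C2-C3 at the transition state of the oxazol-2-yl member, 2.10 Å, is longer than that bond at the transition state of the difluoromethyl member, 2.00 Å. I want the progress of that bond too. Bond orders are Wiberg bond orders in the IAO basis, at B3LYP-D3(BJ)/def2-SVP. The share of its change in bond order that C2-C3 has made at the transition state of the difluoromethyl member, 49%, and that at the transition state of the oxazol-2-yl member, 45%, are about the same. I commit to that and move on.

O1 is the other atom of the carbonyl. I turn to C8-O1. C8-O1 at the transition state of the oxazol-2-yl member, 1.96 Å, is shorter than that bond at the transition state of the difluoromethyl member, 2.12 Å. Its progress comes next. The share of its change in bond order that C8-O1 has made at the transition state of the difluoromethyl member, 32%, is smaller than that at the transition state of the oxazol-2-yl member, 42%.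

Inside the difluoromethyl member I compare the two forming bonds. C2-C3 is further along than C8-O1 at the transition state of the difluoromethyl member. For the place on the path, the transition state is central in both members.

Where does the step end? The reaction energy in electronic energy between the separate, relaxed molecules of the two sides at ωB97M-V/def2-TZVP//B3LYP-D3(BJ)/def2-SVP in the gas phase for the difluoromethyl member, -32.9 kcal/mol, is lower than that for the oxazol-2-yl member, -27.6 kcal/mol.

And the C2-C3 distance at the transition state: does it go along with the barrier?

In this pair the lower barrier in electronic energy above the separated molecules at ωB97M-V/def2-TZVP//B3LYP-D3(BJ)/def2-SVP in the gas phase goes with the shorter C2-C3 distance at the transition state.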